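`Br[c:8]1o[cH:4][cH:1][cH:9]1.Clc1ccccc1[CH:7]=[O:6]`

Ring of reacting atoms, six of them, going round: C8, C9, C1, C4, O6, C7, in `Br[c:8]1o[cH:4][cH:1][cH:9]1.Clc1ccccc1[CH:7]=[O:6]>>Clc1ccccc1[C@@H:7]1[C@@:8]2(Br)O[C@H:4]([CH:1]=[CH:9]2)[O:6]1`. C8, C9, C1 and C4 belong to the diene `Br[c:8]1[cH:9][cH:1][cH:4]o1`; C7 and O6 belong to the aldehyde `[O:6]=[CH:7]c1ccccc1Cl`. Bromine sits on C8, and the ring oxygen bridges C8 and C4 on both sides of the arrow. Two bonds form, C8-C7 and C4-O6. C7-O6 drops to a single bond. C9-C1 rises to a double bond. C8-C9 and C1-C4 each drop to a single bond.

What gets changed: the group on C7. In the second member the aldehyde is `[O:6]=[CH:7]C(F)F`, and the diene stays the same. The swapped group sits directly on C7, an atom that takes on a new bond, C8-C7. In the 2-chlorophenyl group, chlorine sits on the ring carbon next to the one bonded to C7; in the difluoromethyl group, both fluorines sit on the carbon bonded to C7. Open questions: how high is the barrier with each group? What happens at C8-C7, right beside the group? And what happens at C4-O6, at the other end of the old carbonyl?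

For the energies, the level is ωB97M-V/def2-TZVP//B3LYP-D3(BJ)/def2-SVP in the gas phase, the energies are given in electronic energy and a barrier is counted from the separated molecules, unless something else is named. In the calculation, from the 2-chlorophenyl member to the difluoromethyl member the barrier in electronic energy above the separated molecules at ωB97M-V/def2-TZVP//B3LYP-D3(BJ)/def2-SVP in the gas phase goes down by 5.2 kcal/mol, from 23.6 kcal/mol to 18.4 kcal/mol.

Now each transition state, one bond at a time. Start at the group's own carbon: how long is C8-C7 in each? In the optimised structures, C8-C7 at the transition state of the difluoromethyl member, 1.89 Å, is shorter than that bond at the transition state of the 2-chlorophenyl member, 1.97 Å. How far has that bond come? By bond order is meant the Wiberg bond order in the IAO basis, at B3LYP-D3(BJ)/def2-SVP. Computed on that footing, the share of its change in bond order that C8-C7 has made at the transition state of the 2-chlorophenyl member, 57%, and that at the transition state of the difluoromethyl member, 60%, are about the same.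

Then C4-O6, the other new bond. How long is it in each saddle point? Here the calculation finds that C4-O6 at the transition state of the difluoromethyl member, 2.01 Å, is longer than that bond at the transition state of the 2-chlorophenyl member, 1.88 Å. And how far has it come? By bond order, the share of its change in bond order that C4-O6 has made at the transition state of the difluoromethyl member, 40%, is smaller than that at the transition state of the 2-chlorophenyl member, 49%. As for the place of the saddle point on the path, the transition state is central in both members.

Where does the step end? The reaction energy in electronic energy between the separate, relaxed molecules of the two sides at ωB97M-V/def2-TZVP//B3LYP-D3(BJ)/def2-SVP in the gas phase for the 2-chlorophenyl member, 1.2 kcal/mol, is higher than that for the difluoromethyl member, -5.0 kcal/mol. For how far the effect hangs on the method, note that the barrier in electronic energy above the separated molecules at B3LYP-D3(BJ)/def2-SVP in the gas phase for the 2-chlorophenyl member, 22.8 kcal/mol, is higher than that for the difluoromethyl member, 16.4 kcal/mol.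

Does the C8-C7 distance go along with the barrier in this pair? In this pair the lower barrier in electronic energy above the separated molecules at ωB97M-V/def2-TZVP//B3LYP-D3(BJ)/def2-SVP in the gas phase goes with the shorter C8-C7 distance at the transition state.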